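`C[C:6]#[N+:5][S-:2].C/[N:4]=[CH:9]/CCC#N`

As the group on C6 changes across four members of one ring-forming reaction, which computed quantity, if any, goes along with the barrier?

Take the methyl member as drawn: `C[C:6]#[N+:5][S-:2].C/[N:4]=[CH:9]/CCC#N>>C[C:6]1=[N:5][S:2][C@@H:9](CCC#N)[N:4]1C`. Two molecules meet, `C[C:6]#[N+:5][S-:2]` and `C/[N:4]=[CH:9]/CCC#N`, and two bonds form in the same step: C6-N4 and S2-C9. In `C[C:6]#[N+:5][S-:2]`, C6 is bonded to N5 and N5 to S2; N5 bears a formal positive charge and S2 a formal negative one. In `C/[N:4]=[CH:9]/CCC#N`, N4 is double-bonded to C9; N4 carries a methyl group, and C9 carries a chain that ends in a cyano group. C6 takes up a bond to N4, and S2 takes up a bond to C9. N4-C9 drops to a single bond. C6-N5, drawn as a triple bond in the reactant, stands as a double bond in the product. The product `CC1=NS[C@@H](CCC#N)N1C` holds a five-membered ring made of one sulfur, two nitrogen and two carbon atoms.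

All four members share this scheme, and the molecule `C/[N:4]=[CH:9]/CCC#N` is the same in each. What differs is the group on C6, the carbon that takes up the new bond to N4. It is a methyl group in `C[C:6]#[N+:5][S-:2]`, a difluoromethyl group in `FC(F)[C:6]#[N+:5][S-:2]`, a trifluoromethyl group in `FC(F)(F)[C:6]#[N+:5][S-:2]` and a cyanomethyl group in `N#CC[C:6]#[N+:5][S-:2]`. As drawn, the members fall into groups. The difluoromethyl and trifluoromethyl members carry fluorine on the carbon attached to C6, two atoms of it in the one and three in the other. The cyanomethyl member has a methylene carbon there, and that carbon bears a cyano group. The methyl member carries three hydrogens on that carbon. The varied group stands outside the ring in all four members.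

How high is each barrier, and what else changes from member to member along with it? The energies come now. Unless the sentence names something else, read every energy as electronic energy at ωB97M-V/def2-TZVP on geometries from B3LYP-D3(BJ)/def2-SVP in the gas phase and every barrier as measured from the separated molecules.

How high does the barrier stand for each group on C6? In rising order of the barrier in electronic energy above the separated molecules at ωB97M-V/def2-TZVP//B3LYP-D3(BJ)/def2-SVP in the gas phase: the cyanomethyl member, -2.3 kcal/mol; the difluoromethyl member, -0.9 kcal/mol, and the trifluoromethyl member, -0.6 kcal/mol, about the same; the methyl member, 2.4 kcal/mol. Over the four groups the calculation finds a range of 4.7 kcal/mol between the lowest and the highest value of the barrier in electronic energy above the separated molecules at ωB97M-V/def2-TZVP//B3LYP-D3(BJ)/def2-SVP in the gas phase in the series.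

Now the reaction energies. In rising order of the reaction energy in electronic energy between the separate, relaxed molecules of the two sides at ωB97M-V/def2-TZVP//B3LYP-D3(BJ)/def2-SVP in the gas phase: the difluoromethyl member, -56.3 kcal/mol, and the trifluoromethyl member, -56.2 kcal/mol, about the same; the cyanomethyl member, -53.9 kcal/mol; the methyl member, -46.8 kcal/mol. Does the reaction energy go along with the barrier here? Among the four members, in three of the five pairs that differ in both, the lower barrier in electronic energy above the separated molecules at ωB97M-V/def2-TZVP//B3LYP-D3(BJ)/def2-SVP in the gas phase goes with the lower reaction energy between the separate, relaxed molecules of the two sides, in the other two with the higher: the two do not go one way together.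

The next quantities belong to the transition state itself. The bond orders are of Wiberg's kind, in the IAO basis and the charges are IAO charges, at B3LYP-D3(BJ)/def2-SVP. C6 bears the varied group, and its charge is the one to read now. The optimised structures have C6 with a charge of 0.18 e at the transition state of the methyl member and C6 with a charge of 0.11 e at the transition state of the difluoromethyl member. The remaining two members have C6 with a charge of 0.06 e at the transition state of the trifluoromethyl member and C6 with a charge of 0.16 e at the transition state of the cyanomethyl member. Does the charge on C6 go along with the barrier here? Among the four members, in two of the four pairs that differ in both, the lower barrier in electronic energy above the separated molecules at ωB97M-V/def2-TZVP//B3LYP-D3(BJ)/def2-SVP in the gas phase goes with the less positive charge on C6 at the transition state, in the other two with the more positive: the two do not go one way together; in one further pair the barrier differs though that charge does not.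

N4 is the atom at the other end of that new bond, and it carries the methyl group in every member. In the computed structures one finds N4 with a charge of -0.25 e at the transition state of the methyl member and N4 with a charge of -0.22 e at the transition state of the difluoromethyl member. For the other two, the calculation reports N4 with a charge of -0.20 e at the transition state of the trifluoromethyl member and N4 with a charge of -0.23 e at the transition state of the cyanomethyl member. Does the charge on N4 go along with the barrier here? Among the four members, in two of the three pairs that differ in both, the lower barrier in electronic energy above the separated molecules at ωB97M-V/def2-TZVP//B3LYP-D3(BJ)/def2-SVP in the gas phase goes with the less negative charge on N4 at the transition state, in the other one with the more negative: the two do not go one way together; in two further pairs the barrier differs though that charge does not.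

S2 and C9 are the atoms of the other new bond. On sulfur, the optimised structures carry S2 with a charge of -0.11 e at the transition state of the methyl member and S2 with a charge of -0.09 e at the transition state of the difluoromethyl member. The remaining pair has S2 with a charge of -0.08 e at the transition state of the trifluoromethyl member and S2 with a charge of -0.10 e at the transition state of the cyanomethyl member. At the carbon of that bond stand C9 with a charge of 0.02 e at the transition state of the methyl member and C9 with a charge of 0.03 e at the transition state of the difluoromethyl member. The remaining pair shows C9 with a charge of 0.05 e at the transition state of the trifluoromethyl member and C9 with a charge of 0.03 e at the transition state of the cyanomethyl member.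

How far have C6-N4 and S2-C9 come at the transition state? The transition state is early in all four members. On average the two forming bonds stand at 25% of their change in bond order at the transition state of the methyl member, and on average the two forming bonds stand at 22% of their change in bond order at the transition state of the difluoromethyl member. On average the two forming bonds stand at 18% of their change in bond order at the transition state of the trifluoromethyl member, and on average the two forming bonds stand at 23% of their change in bond order at the transition state of the cyanomethyl member.

How evenly do the two bonds change in each member? In rising order of the synchronicity at the transition state: the trifluoromethyl member, 0.59; the difluoromethyl member, 0.73; the cyanomethyl member, 0.79; the methyl member, 0.89. Which of the two bonds has come further in the trifluoromethyl member? C6-N4 is further along than S2-C9 at the transition state of the trifluoromethyl member.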